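The forecaster's first thought, on seeing this drawing, would be to ask which ends meet: `Fc1ccc([N:1]=[N+:2]=[N-:3])cc1.C/[CH:9]=[CH:5]\OC(F)(F)F>>C[C@@H:9]1[N:3]=[N:2][N:1](c2ccc(F)cc2)[C@@H:5]1OC(F)(F)F`. The step drawn here, read from left to right, is a 1,3-dipolar cycloaddition of an azide to an alkene. Partner A is `[N-:3]=[N+:2]=[N:1]c1ccc(F)cc1`, which bears N1, N2 and N3, and partner B is `C/[CH:9]=[CH:5]\OC(F)(F)F`, which bears C5 and C9.

I read the drawing before anything else. N1 carries the fluorinated benzene ring, N2 stands in the middle of the azide chain, and N3 is the free end. C5 carries the trifluoromethoxy group through its oxygen. C9 carries the methyl group. Two bonds form, N1-C5 and N3-C9. N1-N2 drops to a single bond. C5-C9 drops to a single bond. The product has a five-membered ring of N1, N2, N3, C9 and C5. That settles the drawing.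

Now I follow the forecaster's reasoning, step by step. The forecaster thought of N3 as the electrophilic end of the azide and of N1 as its nucleophilic end. The forecaster reasoned that the oxygen would push electron density onto C9, the carbon remote from it. The methyl group on C9 should add a weak donation of its own. C5 should then be the electrophilic carbon. The forecaster expected C9 donating into N3 to be the main interaction. N3-C9 should then be the shorter of the two forming bonds at the transition state. The forecaster judged the trifluoromethoxy group a much weaker donor than a plain alkoxy group. It reasoned that the trifluoromethyl group would pull density off the oxygen. The two forming lengths should then differ only moderately.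

Then the barrier. The forecaster argued that the azide would have to bend. It reasoned that bringing two molecules together would carry an entropy price. It thought the weakened oxygen would remove much of the electronic acceleration. The forecaster inferred a free-energy value from these costs, with the entropy counted in. The forecaster concluded that the transition state would be central, since both forming bonds should still be long and the ring only partly closed.

That is the forecast. I turn to the calculation now, and I commit to one order: lengths, then bond orders, then energy.

Is there a saddle point at all? The optimised structure has a single imaginary frequency of 410i cm-1. I ask what moves in that mode. Of the stretching of the two forming bonds in the imaginary mode, N1-C5 makes up 39%. Of the stretching of the two forming bonds in the imaginary mode, N3-C9 makes up 61%.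

Now the distances, one bond at a time. I start at the free end of the azide. The transition state has an N3-C9 distance of 2.07 Å at the transition state. The forecast of 2.08 Å for N3-C9 was 0.01 Å too long, which counts as a hit. I move to the aryl-bearing nitrogen. Here the transition state has an N1-C5 distance of 2.19 Å. The forecast of 2.25 Å for N1-C5 was 0.06 Å too long, which counts as a hit. Where do these two bonds end up? The product end of the path has an N1-C5 distance of 1.43 Å at the product end of the path and an N3-C9 distance of 1.48 Å.

How far have the bonds come? I need a measure for that. By bond order is meant the Wiberg bond order in the IAO basis, by charge the IAO charge, at B3LYP-D3(BJ)/def2-SVP. The transition state has a bond order of 0.30 for N1-C5 at the transition state and a bond order of 0.39 for N3-C9. Inside the partners the same structure has a bond order of 1.38 for N1-N2, a bond order of 1.48 for C5-C9 and a bond order of 2.08 for N3-N2. N1-C5 has made 29% of its change in bond order. N3-C9 has made 40% of its change in bond order. On average the two forming bonds stand at 35% of their change in bond order. As for the look of the transition state, the blind forecast that the transition state would be central does not hold: the saddle point is early.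

Energy is the last question. Unless the sentence names something else, read every energy as free energy (harmonic, 1 atm) at ωB97M-V/def2-TZVP on geometries from B3LYP-D3(BJ)/def2-SVP in the gas phase and every barrier as measured from the separated molecules. I take the end point of the step to begin with. Across it the calculation has a reaction energy of -15.2 kcal/mol in free energy (harmonic, 1 atm) between the separate, relaxed molecules of the two sides at ωB97M-V/def2-TZVP//B3LYP-D3(BJ)/def2-SVP in the gas phase.

Next I ask what each partner pays to reach the saddle point. Partner A needs 23.5 kcal/mol of electronic energy to distort partner A into its transition-state shape at B3LYP-D3(BJ)/def2-SVP in the gas phase. Partner B needs 9.4 kcal/mol of electronic energy to distort partner B into its transition-state shape at B3LYP-D3(BJ)/def2-SVP in the gas phase. Against these costs stands an electronic interaction energy of -18.6 kcal/mol between the two distorted partners at the transition state at B3LYP-D3(BJ)/def2-SVP in the gas phase. And the frontier orbitals? The gap from the HOMO of partner B to the LUMO of partner A at B3LYP-D3(BJ)/def2-SVP, 5.9 eV, is smaller than the gap from the HOMO of partner A to the LUMO of partner B at B3LYP-D3(BJ)/def2-SVP, 6.5 eV.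

Now the climb itself. Counted in electronic energy, the step has a barrier of 14.4 kcal/mol in electronic energy above the separated molecules at B3LYP-D3(BJ)/def2-SVP in the gas phase. Counted in free energy, the step has a barrier of 34.4 kcal/mol in free energy (harmonic, 1 atm) above the separated molecules at ωB97M-V/def2-TZVP//B3LYP-D3(BJ)/def2-SVP in the gas phase. The blind forecast of 29.0 kcal/mol for the barrier in free energy (harmonic, 1 atm) above the separated molecules at ωB97M-V/def2-TZVP//B3LYP-D3(BJ)/def2-SVP in the gas phase was 5.4 kcal/mol too low.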